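The reaction `c1ccc(/[CH:3]=[CH:1]\[CH2:7][N:2]=[N+:5]=[N-:6])nc1>>c1ccc([C@@H:3]([N:6]=[N+:5]=[N-:2])[CH:1]=[CH2:7])nc1` has one bond to make, N6-C3, and one to break, N2-C7. As drawn, from left to right, this step is a [3,3]-sigmatropic shift of an allylic azide (Winstein rearrangement). The reactant is an open-chain azide: the pyridine ring carries, on the carbon next to its ring nitrogen, a chain of three carbons, C3, C1 and C7. C3 is bonded to the ring and bears one hydrogen. C1 also bears one hydrogen and is joined to C3 by a cis double bond. C7 is a methylene carbon that holds the azide group through N2. N2 is joined to the central nitrogen N5, which bears the formal positive charge, and N5 is joined to the end atom N6, which bears the formal negative charge. N6 and C3 stand at the two ends of a chain of six atoms. In the product, C1-C3 drops to a single bond and C7-C1 rises to a double bond, which gives a terminal vinyl group. C3 is now a stereocentre bearing the ring, one hydrogen, the vinyl group and the azide group, attached through N6, and N2 is the end atom with the formal negative charge. Both barriers are electronic energies in the gas phase, counted from the reactant at its lowest located minimum, on geometries from B3LYP-D3(BJ)/def2-SVP. The barrier of this step: 26.5 kcal/mol at B3LYP-D3(BJ)/def2-SVP; 28.4 kcal/mol at ωB97M-V/def2-TZVP; the move, +1.9 kcal/mol. That move has a median of +2.5 kcal/mol in its class (71 steps computed alike) and runs from +2.1 kcal/mol to +3.3 kcal/mol in eight of ten: this step lies under the lower end of that span. The barrier at ωB97M-V/def2-TZVP of a next step computed alike is estimated by its barrier at B3LYP-D3(BJ)/def2-SVP with the class's median added, give or take 0.8 kcal/mol: it held in eight of ten or more of these steps. Left as it stands, this step's 26.5 kcal/mol at B3LYP-D3(BJ)/def2-SVP lies 1.9 kcal/mol from its barrier at ωB97M-V/def2-TZVP; the sum with the median, 29.0 kcal/mol, is 0.6 kcal/mol off, within the allowance; the allowance is the longer of the span's two sides from the median, so a step beyond the end nearer the median can still lie within the allowance. This step does not belong to the 71 steps counted.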